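`[CH:2]#[N+:4][O-:1].C[C:7](C)=[S:9]`

Two methyl groups sit on C7 and a single hydrogen sits on C2 in `[CH:2]#[N+:4][O-:1].C[C:7](C)=[S:9]>>C[C:7]1(C)[O:1][N:4]=[CH:2][S:9]1`. The hydrogen is the only group on the left-hand molecule, and the methyl groups are the only groups on the right-hand one. The left-hand molecule is the simplest nitrile oxide, a chain of three heavy atoms, C2, N4 and O1, with a triple bond from C2 to N4, a formal plus charge on N4 and a formal minus charge on O1. The right-hand molecule is a thioketone: C7 holds S9 by a double bond. The two ends of the chain meet the two atoms of that double bond. At one end, C2 takes up S9 as the new bond C2-S9 forms. At the other end, O1 takes up C7 as the new bond O1-C7 forms. C2-N4 drops to a double bond, and S9-C7 drops to a single bond. What is new in the product is a ring of five atoms, free of formal charges, in which C7 now bears O1 beside S9.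

For this reaction's class there is a card (a summary in numbers, counted over reactions of one class), made from 34 reactions that we computed ourselves; as drawn, each is a 1,3-dipolar cycloaddition of a nitrile oxide to a thiocarbonyl group; they all pair a nitrile oxide with thioformaldehyde, a thioaldehyde whose thioformyl group stands on a saturated carbon or an aromatic ring, or a thioketone; in all they have 5 to 10 non-hydrogen atoms. Electronic energies throughout, at ωB97M-V/def2-TZVP//B3LYP-D3(BJ)/def2-SVP in the gas phase; barriers are measured from the separated molecules. With 2.5 kcal/mol as their median, eight of ten of the card's barriers fall between 0.9 kcal/mol and 5.2 kcal/mol. How far the median of the others carries as an estimate, the members show: left out in turn and given it, they are missed by 1.2 kcal/mol on the mean; for 79% of them it lies within two kcal/mol. Estimated from the other members alone, this reaction's barrier is 2.5 kcal/mol. Computed for this reaction itself, the barrier is 6.2 kcal/mol. Of the card's barriers eight in ten fill a range, and this one lies over its upper end. The estimate came out 3.7 kcal/mol too low, a miss larger than the card's mean error of 1.2 kcal/mol. At the saddle point, the card has C2-S9 between 2.45 Å and 2.55 Å in eight of ten reactions and estimates 2.49 Å; calculated: 2.45 Å; the card has O1-C7 between 2.28 Å and 2.46 Å in eight of ten reactions and estimates 2.36 Å; calculated: 2.37 Å.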